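`O=[c:3]1[o:1][c:9](-c2cccc(C3CCCC3)c2)[n:5][s:4]1`

Start with what you can see in the ring. The ring of the reactant has five atoms. C3 carries the carbonyl oxygen and sits between O1 and S4. C9 sits between O1 and N5, and it carries the aryl ring, which bears a cyclopentyl group. Now read the step as drawn: `O=[c:3]1[o:1][c:9](-c2cccc(C3CCCC3)c2)[n:5][s:4]1>>O=[C:3]=[O:1].c1cc(C2CCCC2)cc([C:9]#[N+:5][S-:4])c1`. As drawn, from left to right, this step is a loss of carbon dioxide from a 1,3,4-oxathiazol-2-one to a nitrile sulfide.

Which bonds go? C9-O1 breaks and S4-C3 breaks. C3-O1 rises to a double bond, and C9-N5 is drawn as a triple bond on the product side.

What should you expect from the structures alone? The forecaster reasoned that the aryl group on C9 should lower the barrier a little. It reasoned that the ring would lose its delocalization, and that this loss would cost energy. It argued that this cost would set the height of the barrier despite the release of carbon dioxide. The forecaster thought a nitrile sulfide would be a high-energy product. It concluded that the step should cost energy in electronic terms.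

So how high is the climb? Unless something else is named, an energy here is an electronic energy at ωB97M-V/def2-TZVP on geometries from B3LYP-D3(BJ)/def2-SVP in the gas phase, and a barrier is counted from the reactant at its lowest located minimum. For this saddle point the calculation gives a barrier in electronic energy above the reactant at its lowest located minimum at ωB97M-V/def2-TZVP//B3LYP-D3(BJ)/def2-SVP in the gas phase that comes to 41.0 kcal/mol. The blind forecast of 33.0 kcal/mol for the barrier in electronic energy above the reactant at its lowest located minimum at ωB97M-V/def2-TZVP//B3LYP-D3(BJ)/def2-SVP in the gas phase was 8.0 kcal/mol too low.

Which other numbers belong to the same saddle point? Go through them one kind of energy at a time. Put in the zero-point energy and you have a barrier in electronic energy with zero-point energy above the reactant at its lowest located minimum at ωB97M-V/def2-TZVP//B3LYP-D3(BJ)/def2-SVP in the gas phase that comes to 38.8 kcal/mol.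

The enthalpy of activation is the heat you must supply, per mole and at constant pressure, to take the reactant to the saddle point. For this step you find a barrier in enthalpy above the reactant at its lowest located minimum at ωB97M-V/def2-TZVP//B3LYP-D3(BJ)/def2-SVP in the gas phase that comes to 39.5 kcal/mol.

What about free energy? The harmonic treatment yields a barrier in free energy (harmonic, 1 atm) above the reactant at its lowest located minimum at ωB97M-V/def2-TZVP//B3LYP-D3(BJ)/def2-SVP in the gas phase that comes to 38.1 kcal/mol. Treat the low modes after Grimme and you have a barrier in free energy (low modes after Grimme, 1 atm) above the reactant at its lowest located minimum at ωB97M-V/def2-TZVP//B3LYP-D3(BJ)/def2-SVP in the gas phase that comes to 38.2 kcal/mol.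

And the standard state? The harmonic treatment now yields a barrier in free energy (harmonic, 1 M) above the reactant at its lowest located minimum at ωB97M-V/def2-TZVP//B3LYP-D3(BJ)/def2-SVP in the gas phase that comes to 38.1 kcal/mol. With the low modes after Grimme you have a barrier in free energy (low modes after Grimme, 1 M) above the reactant at its lowest located minimum at ωB97M-V/def2-TZVP//B3LYP-D3(BJ)/def2-SVP in the gas phase that comes to 38.2 kcal/mol.

Where does the step lead? The path ends with a reaction energy in electronic energy between the minima at the two ends of the path at B3LYP-D3(BJ)/def2-SVP in the gas phase that comes to 8.3 kcal/mol. The same path carries a reaction energy in electronic energy between the minima at the two ends of the path at ωB97M-V/def2-TZVP//B3LYP-D3(BJ)/def2-SVP in the gas phase that comes to 17.0 kcal/mol. Full separation brings a reaction energy in electronic energy between the separate, relaxed molecules of the two sides at ωB97M-V/def2-TZVP//B3LYP-D3(BJ)/def2-SVP in the gas phase that comes to 21.6 kcal/mol. The blind forecast of 7.0 kcal/mol for the reaction energy in electronic energy between the separate, relaxed molecules of the two sides at ωB97M-V/def2-TZVP//B3LYP-D3(BJ)/def2-SVP in the gas phase was 14.6 kcal/mol too low.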